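How far along its path does the saddle point of the step `[CH:1]#[N+:6][CH2-:2].C[C:8](C)=[CH2:4]>>C[C:8]1(C)[CH2:2][N:6]=[CH:1][CH2:4]1` lie, and where does that stand among the steps of its class?

Two bonds have to be made, C1-C4 and C2-C8, and no bond has to be broken outright. C4-C8 drops to a single bond. The reactants are the nitrile ylide `[CH:1]#[N+:6][CH2-:2]` and the alkene `C[C:8](C)=[CH2:4]`, and the product is `C[C:8]1(C)[CH2:2][N:6]=[CH:1][CH2:4]1`. The step drawn here, read from left to right, is a 1,3-dipolar cycloaddition of a nitrile ylide to an alkene.

The nitrile ylide is a chain of three heavy atoms, C1, N6 and C2. C1 is the terminal carbon: it carries one hydrogen and a triple bond to N6. N6 bears the formal positive charge and has no hydrogen; it stands between the two carbons. C2 is a methylene end with the formal negative charge, and a single bond joins it to N6. The alkene has four carbons. C4 is its methylene end and carries two hydrogens and no other group. C8 is the other alkene carbon: it bears two methyl groups and no hydrogen, and these are the only substituents at any of the four carbons that gain a new bond. The two new bonds pair the ends in one definite way: C1-C4 joins the hydrogen-bearing carbon of the ylide to the methylene end of the alkene, and C2-C8 joins the methylene end of the ylide to the carbon with the two methyl groups.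

The drawn product holds every heavy atom of both reactants, and nothing leaves. Its five-membered ring runs C8, C2, N6, C1, C4 and back to C8. C8 now carries four carbon neighbours: its two methyl groups, C2 and C4. C2 and C4 are ring methylene groups. C1 keeps its one hydrogen and is doubly bonded to N6, and N6 is singly bonded to C2. The product bears no formal charge.

At B3LYP-D3(BJ)/def2-SVP in the gas phase: electronic energies, counted from the complex of the two partners; a bond's progress is the share made of its change in Wiberg bond order between the path's two ends. The barrier comes to 12.6 kcal/mol, the reaction energy to -64.1 kcal/mol. At the saddle point C1-C4 measures 2.39 Å (bond order 0.27) and C2-C8 measures 2.47 Å (bond order 0.24). There the two forming bonds have come 26% of their way on the mean; in its class, 166 steps computed alike, the median is 23% and eight of ten lie between 17% and 27%: this step lies at the upper edge of that span, within a point of its end. Of these steps the half with a reaction energy of -61.9 kcal/mol or under has its saddle points at a median of 22%, the other half at 24%: in this class the bonds have come less far at the saddle points of the more downhill steps; this step is of the more downhill half. Over 87 classes computed alike the classes' saddle points lie at a median of 27% in the most downhill third of the classes, by their median reaction energies (-107.9 kcal/mol to -31.5 kcal/mol), of 39% in the middle third and of 51% in the third at the uphill end (-9.5 kcal/mol to +39.7 kcal/mol); this step's class, at -61.9 kcal/mol, stands in the first third; for related steps textbooks know this direction, the more downhill the earlier the saddle point, as the Hammond postulate. Within 6 points of the median of this step's class: there lie eight of ten or more of its steps, and so much a next step of the class has to allow for; less far the more downhill that next step is. For steps of this kind the more reliable ωB97M-V/def2-TZVP puts the reaction energy about 8 kcal/mol lower than B3LYP-D3(BJ)/def2-SVP does, which would make it about -72 kcal/mol for this step. At ωB97M-V/def2-TZVP the median reaction energy for this step's class would be about -70 kcal/mol in place of -61.9 kcal/mol.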